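`[CH:7]#[N+:8][O-:4].[CH2:6]=[O:1]>>[CH:7]1=[N:8][O:4][CH2:6][O:1]1`

`Cl[C:7]#[N+:8][O-:4].[CH2:6]=[O:1]>>Cl[C:7]1=[N:8][O:4][CH2:6][O:1]1`

Read from left to right, both reactions drawn here are of one class: each is a 1,3-dipolar cycloaddition of a nitrile oxide to a carbonyl group.

What stays the same in both reactions is the carbonyl partner, formaldehyde, with its carbon C6 doubly bonded to oxygen O1, and the three-atom chain of the nitrile oxide: C7 is triply bonded to N8, which carries the positive charge, and N8 is singly bonded to O4, which carries the negative charge. In the hydrogen member and the chloro member alike, two bonds form, C7-O1 and O4-C6, and no bond breaks outright. O1-C6 drops to a single bond, and C7-N8 is drawn double in the product. The one group that is changed sits on C7, an atom that gains a bond: the hydrogen member has hydrogen there, the chloro member has chlorine. The products are five-membered rings of C7, N8, O4, C6 and O1, and each keeps its group on C7.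

The barriers are told in electronic energy, in the gas phase; two barriers that lie 1.0 kcal/mol or less apart count as too close to call; the energies at both levels rest on the geometries optimised at B3LYP-D3(BJ)/def2-SVP; a barrier means, for both members, the height above the separated molecules.

For the hydrogen member the barrier at M06-2X/def2-TZVP is 15.5 kcal/mol, for the chloro member it is 10.7 kcal/mol; between the two lies a gap of 4.8 kcal/mol, the chloro member being the lower.

At ωB97M-V/def2-TZVP one finds a barrier of 13.2 kcal/mol for the hydrogen member and of 7.7 kcal/mol for the chloro member; the gap is 5.5 kcal/mol, and the lower barrier is the chloro member's.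

With the change of level the hydrogen member's barrier moves by -2.3 kcal/mol and the chloro member's by -3.0 kcal/mol; taken as the chloro member's barrier less the hydrogen member's, the gap is -4.8 kcal/mol at M06-2X/def2-TZVP and -5.5 kcal/mol at ωB97M-V/def2-TZVP, a move of 0.7 kcal/mol.

For the 41 pairs counted in this class, which 41 reactions make up, a barrier's move has a median size of 3.0 kcal/mol, a gap's move one of 0.7 kcal/mol, and eight of ten gaps move by no more than 0.8 kcal/mol; 33 of the pairs have a gap that is called at M06-2X/def2-TZVP: at ωB97M-V/def2-TZVP the order is kept in 33 of these, turned round in none and too close to call in none; this pair is one of those counted.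

For a further pair of this class, the gap at ωB97M-V/def2-TZVP is estimated as the gap at M06-2X/def2-TZVP, plus or minus 0.8 kcal/mol in eight cases of ten; against a gap's 0.7 kcal/mol, a barrier's own median move is 3.0 kcal/mol: twice as much or more; how true either level is lies outside these numbers.

This pair's own move of the gap, 0.7 kcal/mol, lies within the 0.8 kcal/mol of eight in ten; the chloro member has the lower barrier at M06-2X/def2-TZVP and at ωB97M-V/def2-TZVP alike: the order holds.

How often such an estimate holds was counted on some computed cases of the class; for further cases it may hold less often.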